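The drawn reaction, `FC(F)(F)[C:1]([CH:7]=[CH2:3])=[CH2:4].O=C1C=CC(=O)[CH:8]=[C:6]1Cl>>O=C1C=CC(=O)[C@H:8]2[CH2:4][C:1](C(F)(F)F)=[CH:7][CH2:3][C@@:6]12Cl`, places a trifluoromethyl group on C1, an inner carbon of the diene, and a chlorine atom on C6 of the ring partner. C6 and C8 each stand next to a carbonyl carbon, and C8 carries a hydrogen. As drawn, from left to right, this step is a Diels-Alder reaction. C3-C6 and C4-C8 form as new bonds; C7-C1 rises to a double bond, while C3-C7, C1-C4 and C6-C8 each drop to a single bond. At the exo transition state the reacting atoms form a ring of six atoms.

The forecaster reasoned that the chlorine and the two flanking carbonyl groups should make the quinone a strongly electron-poor partner. It reasoned that the trifluoromethyl group would pull electron density out of the diene and weaken the electronic match. The forecaster expected the new quaternary centre at C6 and the partial loss of carbonyl conjugation to raise the barrier. It thought that trading two pi bonds for two sigma bonds should release much energy, but it reasoned that the lost conjugation and the quaternary centre would trim that release.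

The level is ωB97M-V/def2-TZVP//B3LYP-D3(BJ)/def2-SVP in the gas phase and the energies are given in electronic energy, unless something else is named; a barrier is counted from the separated molecules. The calculation gives a 16.9 kcal/mol barrier in electronic energy above the separated molecules at ωB97M-V/def2-TZVP//B3LYP-D3(BJ)/def2-SVP in the gas phase. On the height of that climb: the blind forecast of 19.0 kcal/mol for the barrier in electronic energy above the separated molecules at ωB97M-V/def2-TZVP//B3LYP-D3(BJ)/def2-SVP in the gas phase was 2.1 kcal/mol too high. Another zero lies at the reactant end of the path, and there the count yields a 22.2 kcal/mol barrier in electronic energy above the complex of the two partners at ωB97M-V/def2-TZVP//B3LYP-D3(BJ)/def2-SVP in the gas phase. Counted from the complex of the two partners the barrier in electronic energy at B3LYP-D3(BJ)/def2-SVP in the gas phase is 7.8 kcal/mol higher than counted from the separated molecules. Keep basis-set superposition in mind: with a double-zeta basis, partners that sit close use each other's basis functions, so the complex and the saddle point both come out a few kcal/mol too low relative to the separated molecules.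

The level of theory is the next thing to vary, on the same geometries. Side by side, the barrier in electronic energy above the separated molecules in the gas phase, always with the saddle point and the minima on both sides as optimised at B3LYP-D3(BJ)/def2-SVP, comes to 9.9 kcal/mol at B3LYP-D3(BJ)/def2-SVP, 9.9 kcal/mol at B3LYP-D3(BJ)/6-31G(d), 14.4 kcal/mol at ωB97X-D/def2-SVP, 18.5 kcal/mol at ωB97X-D/def2-TZVP and 16.9 kcal/mol at ωB97M-V/def2-TZVP. Read as shifts, set against B3LYP-D3(BJ)/def2-SVP, ωB97X-D/def2-SVP//B3LYP-D3(BJ)/def2-SVP raises the barrier, counted from the separated molecules, by 4.5 kcal/mol, both in electronic energy in the gas phase, and set against B3LYP-D3(BJ)/def2-SVP, ωB97X-D/def2-TZVP//B3LYP-D3(BJ)/def2-SVP raises the barrier, counted from the separated molecules, by 8.6 kcal/mol, both in electronic energy in the gas phase. The third comparison stays with one functional: set against B3LYP-D3(BJ)/def2-SVP, B3LYP-D3(BJ)/6-31G(d)//B3LYP-D3(BJ)/def2-SVP moves the barrier, counted from the separated molecules, by 0.0 kcal/mol, which counts as about the same, both in electronic energy in the gas phase.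

The continuum models come last: going from the gas phase to a conductor-like polarizable continuum model of acetonitrile at B3LYP-D3(BJ)/def2-SVP, in electronic energy, moves the barrier, counted from the separated molecules, by 0.9 kcal/mol, which counts as about the same, and going from the gas phase to the SMD (solvation model based on density) continuum model of acetonitrile at B3LYP-D3(BJ)/def2-SVP, in electronic energy, lowers the barrier, counted from the separated molecules, by 1.4 kcal/mol. For the other solvent, going from the gas phase to a conductor-like polarizable continuum model of toluene at B3LYP-D3(BJ)/def2-SVP, in electronic energy, moves the barrier, counted from the separated molecules, by 0.5 kcal/mol, which counts as about the same, and going from the gas phase to the SMD (solvation model based on density) continuum model of toluene at B3LYP-D3(BJ)/def2-SVP, in electronic energy, moves the barrier, counted from the separated molecules, by 0.1 kcal/mol, which counts as about the same.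

The step leads to the cycloadduct. The path has a reaction energy in electronic energy between the minima at the two ends of the path at B3LYP-D3(BJ)/def2-SVP in the gas phase that comes to -39.5 kcal/mol. It also has a reaction energy in electronic energy between the minima at the two ends of the path at ωB97M-V/def2-TZVP//B3LYP-D3(BJ)/def2-SVP in the gas phase that comes to -42.9 kcal/mol. The free molecules show a reaction energy in electronic energy between the separate, relaxed molecules of the two sides at ωB97M-V/def2-TZVP//B3LYP-D3(BJ)/def2-SVP in the gas phase that comes to -48.2 kcal/mol. For the overall energy change, the blind forecast of -34.0 kcal/mol for the reaction energy in electronic energy between the separate, relaxed molecules of the two sides at ωB97M-V/def2-TZVP//B3LYP-D3(BJ)/def2-SVP in the gas phase was 14.2 kcal/mol too high.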